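Let us start with what the drawing tells us. The diene `[CH2:5]=[CH:9][C:1](=[CH2:3])C(F)(F)F` carries a trifluoromethyl group on C1, an inner carbon, while C3 and C5 are its two methylene ends and C9 bears only hydrogen. The partner `[CH2:8]=[C:7](Cl)C=O` has a chlorine and an aldehyde group on C7, and C8 is a plain methylene end. In the product `O=C[C@@:7]1(Cl)[CH2:8][CH2:5][CH:9]=[C:1](C(F)(F)F)[CH2:3]1` we see a six-membered carbocycle. C5-C8 forms and C3-C7 forms, so the substituted C7 is joined to the methylene end next to the trifluoromethyl-bearing carbon. C9-C1 rises to a double bond; C5-C9 drops to a single bond, C1-C3 drops to a single bond, and C8-C7 drops to a single bond. At the saddle point the reacting atoms form a ring of six atoms, endo, with the diene s-cis.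

Now, how high is the barrier? And which barrier do we mean when we say that? We need a convention on the board: barriers are counted from the separated molecules; unless something else is named they are given in electronic energy, in the gas phase, at ωB97M-V/def2-TZVP//B3LYP-D3(BJ)/def2-SVP.

With that fixed, the calculation gives a barrier in electronic energy above the separated molecules at ωB97M-V/def2-TZVP//B3LYP-D3(BJ)/def2-SVP in the gas phase that comes to 15.0 kcal/mol. What does each further kind of energy do to this number? Underneath it we write a barrier in electronic energy with zero-point energy above the separated molecules at ωB97M-V/def2-TZVP//B3LYP-D3(BJ)/def2-SVP in the gas phase that comes to 16.6 kcal/mol. Next we write down a barrier in enthalpy above the separated molecules at ωB97M-V/def2-TZVP//B3LYP-D3(BJ)/def2-SVP in the gas phase that comes to 16.0 kcal/mol. Then comes the step to free energy, and here going from electronic energy to free energy (harmonic, 1 atm) at B3LYP-D3(BJ)/def2-SVP in the gas phase raises the barrier, counted from the separated molecules, by 14.4 kcal/mol. On the board that appears as a barrier in free energy (harmonic, 1 atm) above the separated molecules at ωB97M-V/def2-TZVP//B3LYP-D3(BJ)/def2-SVP in the gas phase that comes to 29.4 kcal/mol. How are the low modes handled? Treating them differently, we obtain a barrier in free energy (low modes after Grimme, 1 atm) above the separated molecules at ωB97M-V/def2-TZVP//B3LYP-D3(BJ)/def2-SVP in the gas phase that comes to 30.4 kcal/mol.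

One choice within the free energy remains, the standard state. For dissolved species the usual standard state is a concentration of one mole per litre for every species, in place of the pressure of one atmosphere used for gases. We return to it at the very end.

What do other levels of theory say for the same geometries? Side by side, with the saddle point and the minima on both sides kept as optimised at B3LYP-D3(BJ)/def2-SVP, the barrier in electronic energy above the separated molecules in the gas phase comes to 7.4 kcal/mol at B3LYP-D3(BJ)/def2-SVP, 11.0 kcal/mol at M06-2X/6-31G(d), 8.5 kcal/mol at PBE0-D3(BJ)/def2-TZVP and 15.0 kcal/mol at ωB97M-V/def2-TZVP. Against the geometry's own level, going from B3LYP-D3(BJ)/def2-SVP to M06-2X/6-31G(d)//B3LYP-D3(BJ)/def2-SVP, in electronic energy in the gas phase, raises the barrier, counted from the separated molecules, by 3.6 kcal/mol. Likewise, going from B3LYP-D3(BJ)/def2-SVP to PBE0-D3(BJ)/def2-TZVP//B3LYP-D3(BJ)/def2-SVP, in electronic energy in the gas phase, raises the barrier, counted from the separated molecules, by 1.1 kcal/mol.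

Back to the standard state, the same saddle point has a barrier in free energy (low modes after Grimme, 1 M) above the separated molecules at ωB97M-V/def2-TZVP//B3LYP-D3(BJ)/def2-SVP in the gas phase that comes to 28.5 kcal/mol.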